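Let us begin with what we can read off the board. On one side stands `[CH2:6]=[N+:9](C)[N-:3]C(=O)OC`: N3 carries the ester group and a formal negative charge, its neighbour N9 carries a methyl group and a formal positive charge, and C6 is a methylene end doubly bonded to N9. On the other side stands `[CH2:8]=[C:7](C)OC`: C7 bears a methyl group and a methoxy group, and C8 is a methylene end. We write the whole step as `COC(=O)[N-:3][N+:9](C)=[CH2:6].CO[C:7](C)=[CH2:8]>>COC(=O)[N:3]1[N:9](C)[CH2:6][C@:7](C)(OC)[CH2:8]1`.

The step drawn here, read from left to right, is a 1,3-dipolar cycloaddition of an azomethine imine to an alkene.

Two bonds form: C6-C7 forms and N3-C8 forms. C6-N9 drops to a single bond, and C7-C8 drops to a single bond. The product is a five-membered ring with both nitrogens in it.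

From the structures one would expect the ester group on N3 to lower the frontier orbitals of the dipole and the methoxy group on C7 to raise those of the alkene. The forecaster reasoned that the main interaction would run from the alkene into the dipole, and that it should be strongest when C8 reaches C6. The forecaster judged the pairing drawn here to be the less matched one, and it expected a barrier somewhat above that of a well-matched case. For the reaction energy, the forecaster reasoned that two pi bonds would be traded for two sigma bonds and that the loss of charge separation would help. It expected the new quaternary carbon and the lost conjugation of the enol ether to trim that gain. The forecaster concluded that the reaction would be clearly downhill.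

Now we fix our convention: energies are given in electronic energy at ωB97M-V/def2-TZVP//B3LYP-D3(BJ)/def2-SVP in the gas phase, unless something else is named, and a barrier is counted from the separated molecules. The calculation finds a 15.7 kcal/mol barrier in electronic energy above the separated molecules at ωB97M-V/def2-TZVP//B3LYP-D3(BJ)/def2-SVP in the gas phase. The blind forecast of 17.0 kcal/mol for the barrier in electronic energy above the separated molecules at ωB97M-V/def2-TZVP//B3LYP-D3(BJ)/def2-SVP in the gas phase was 1.3 kcal/mol too high, which counts as a hit.

Let us walk along the kinds of energy. Our next entry is a 16.7 kcal/mol barrier in electronic energy with zero-point energy above the separated molecules at ωB97M-V/def2-TZVP//B3LYP-D3(BJ)/def2-SVP in the gas phase. Beside it we write a 16.3 kcal/mol barrier in enthalpy above the separated molecules at ωB97M-V/def2-TZVP//B3LYP-D3(BJ)/def2-SVP in the gas phase. Then we come to a 29.9 kcal/mol barrier in free energy (harmonic, 1 atm) above the separated molecules at ωB97M-V/def2-TZVP//B3LYP-D3(BJ)/def2-SVP in the gas phase. The low modes bring us to a 30.4 kcal/mol barrier in free energy (low modes after Grimme, 1 atm) above the separated molecules at ωB97M-V/def2-TZVP//B3LYP-D3(BJ)/def2-SVP in the gas phase.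

The standard state fixes the reference at which every species is counted, and for a dissolved molecule that reference is a molar concentration. On that footing we have a 28.0 kcal/mol barrier in free energy (harmonic, 1 M) above the separated molecules at ωB97M-V/def2-TZVP//B3LYP-D3(BJ)/def2-SVP in the gas phase. With the low modes treated after Grimme, the entry is a 28.5 kcal/mol barrier in free energy (low modes after Grimme, 1 M) above the separated molecules at ωB97M-V/def2-TZVP//B3LYP-D3(BJ)/def2-SVP in the gas phase.

From where do we count? Starting at the complex, we write a 21.3 kcal/mol barrier in electronic energy above the complex of the two partners at ωB97M-V/def2-TZVP//B3LYP-D3(BJ)/def2-SVP in the gas phase. The same zero carries a 24.9 kcal/mol barrier in free energy (harmonic, 1 atm) above the complex of the two partners at ωB97M-V/def2-TZVP//B3LYP-D3(BJ)/def2-SVP in the gas phase. Counted from the complex of the two partners the barrier in electronic energy at B3LYP-D3(BJ)/def2-SVP in the gas phase is 7.6 kcal/mol higher than counted from the separated molecules. The depth of the complex is no sharp number here: in a double-zeta basis close partners borrow each other's basis functions, and that lowers both the complex and the transition state by a few kcal/mol against the separated molecules.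

Where does the step lead? The calculation has a -34.8 kcal/mol reaction energy in electronic energy between the minima at the two ends of the path at B3LYP-D3(BJ)/def2-SVP in the gas phase. We also note a -38.8 kcal/mol reaction energy in electronic energy between the minima at the two ends of the path at ωB97M-V/def2-TZVP//B3LYP-D3(BJ)/def2-SVP in the gas phase. The board closes with a -44.4 kcal/mol reaction energy in electronic energy between the separate, relaxed molecules of the two sides at ωB97M-V/def2-TZVP//B3LYP-D3(BJ)/def2-SVP in the gas phase. The blind forecast of -32.0 kcal/mol for the reaction energy in electronic energy between the separate, relaxed molecules of the two sides at ωB97M-V/def2-TZVP//B3LYP-D3(BJ)/def2-SVP in the gas phase was 12.4 kcal/mol too high.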